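`COC(=O)[N-:9][N+:2](C)=[CH2:5].Cl[C:8]#[CH:1]>>COC(=O)[N:9]1[N:2](C)[CH2:5][C:8](Cl)=[CH:1]1`

`C[N+:2](=[CH2:5])[N-:9]C(=O)C(F)(F)F.Cl[C:8]#[CH:1]>>C[N:2]1[CH2:5][C:8](Cl)=[CH:1][N:9]1C(=O)C(F)(F)F`

The pair shown is made of two reactions of a single class: from left to right as drawn, a 1,3-dipolar cycloaddition of an azomethine imine to an alkyne each time.

In both the methoxy member and the trifluoromethyl member, the alkyne on the left-hand side is the same molecule: chlorine stands on C8, hydrogen on C1, and C8-C1 is a triple bond. The other molecule on that side is in both members an azomethine imine with the atom chain C5, N2, N9: a methylene end at C5, a positive formal charge on N2, which also bears a methyl group, and a negative formal charge on N9, which bears an acyl group. The right-hand side of each reaction is a single neutral molecule with a five-membered ring. Two new bonds stand there, C5-C8 and N9-C1, and they close the ring through N2. C5-N2, double on the left, is single on the right; C8-C1 is double on the right; the formal charges are gone. The one changed group is the substituent on the carbonyl carbon: methoxy in the methoxy member, trifluoromethyl in the trifluoromethyl member. On each side that carbonyl carbon is bonded to N9, whose bonds change. The changed group is one atom removed from such an atom, and on the right-hand side it stands outside the ring.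

What is compared throughout is the electronic reaction energy in the gas phase; the structures of reactants and products were optimised once, at B3LYP-D3(BJ)/def2-SVP, and both levels use them; lower means further towards the negative; at 1.0 kcal/mol or less apart, two reaction energies are too close to call; one definition serves both members: right-hand side less left-hand side, taken between the separate, relaxed molecules of the two sides. For the reaction energy at B3LYP-D3(BJ)/def2-SVP the calculation returns -69.3 kcal/mol for the methoxy member and -66.2 kcal/mol for the trifluoromethyl member: the methoxy member is lower in reaction energy by 3.1 kcal/mol. The methoxy member has a reaction energy of -61.5 kcal/mol at B3LYP-D3(BJ)/def2-TZVP, the trifluoromethyl member one of -57.8 kcal/mol: a difference of 3.7 kcal/mol, and the methoxy member lies lower. The trifluoromethyl member's reaction energy less the methoxy member's equals the energy of an exchange on paper, in which the trifluoromethyl member's reaction runs forwards and the methoxy member's backwards. The step from B3LYP-D3(BJ)/def2-SVP to B3LYP-D3(BJ)/def2-TZVP changes the reaction energy of the methoxy member by +7.8 kcal/mol and that of the trifluoromethyl member by +8.4 kcal/mol; that takes the difference from +3.1 kcal/mol to +3.7 kcal/mol: a change of 0.6 kcal/mol. From 92 reactions of this class 79 pairs were formed and counted: the median sizes are 8.6 kcal/mol for the shift of a reaction energy and 0.3 kcal/mol for the change of a difference; in eight pairs out of ten the change stays at 0.8 kcal/mol or less; a lower member is named at B3LYP-D3(BJ)/def2-SVP in 55 pairs; at B3LYP-D3(BJ)/def2-TZVP that member stays lower in 54, gives way in none, and the call is too close in 1; this pair is part of that count. If the pair is a new one of this class, the difference at B3LYP-D3(BJ)/def2-TZVP can be put equal to the one at B3LYP-D3(BJ)/def2-SVP, a rule that is off by 0.8 kcal/mol or less eight times out of ten; the ranking is kept in 54 of 55 ranked pairs; single reaction energies are shifted at least twice as much, 8.6 kcal/mol against 0.3 kcal/mol in the median; the 0.8 kcal/mol reflects how the differences scatter, not how accurate either level is. In this pair the difference changes by 0.6 kcal/mol, within the rule's 0.8 kcal/mol; at B3LYP-D3(BJ)/def2-SVP as at B3LYP-D3(BJ)/def2-TZVP, the lower reaction energy belongs to the methoxy member.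

How often such an estimate holds was counted on some computed cases of the class; for further cases it may hold less often.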